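The forecaster saw the drawn structures, the list of bonds that change, the level of theory and the medium; it saw no energy, no length and no bond order. The reactant `C[c:6]1[n:8][cH:9][cH:3][o:7]1` is a five-membered ring in which C6 bears a methyl group and is joined to both O7 and N8. The products are `C[C:6]#[N:8]` and `[CH2:9]=[C:3]=[O:7]`. To get from one to the others, C6-O7 breaks, N8-C9 breaks, C3-H3 breaks and C9-H3 forms, so H3 moves from one ring carbon to its neighbour while the ring falls into two fragments.

The forecaster reasoned that the fragments could separate cleanly only once the hydrogen had moved. It reasoned that the hydrogen would have to pass through a bridging position between two carbons while the stabilisation of the ring was being destroyed, and that the barrier should therefore be very high for a fragmentation. On the geometry, the forecaster judged C6-O7 to be the weakest bond of the ring and expected it to be substantially ruptured, though still within reach of its partner, at the saddle point. The hydrogen was expected to stand roughly midway in its transfer, with C9-H3 still clearly stretched beyond its final length. The forecaster concluded that a ring already opened and a hydrogen already committed to C9 should give a late transition state.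

The geometry comes before any energy. In the reactant, the optimised structure has a C6-O7 distance of 1.36 Å at the reactant end of the path, and the saddle point shows a C6-O7 distance of 2.94 Å at the transition state. The forecast of 2.05 Å for C6-O7 came out 0.89 Å too short. The second ring bond starts from an N8-C9 distance of 1.39 Å at the reactant end of the path and reaches an N8-C9 distance of 2.18 Å at the transition state. For the migrating hydrogen, the bond to C3 goes from a C3-H3 distance of 1.09 Å at the reactant end of the path to a C3-H3 distance of 1.21 Å at the transition state. The new contact to its destination appears as a C9-H3 distance of 1.65 Å, against a C9-H3 distance of 1.09 Å at the product end of the path. On that separation: the blind forecast of 1.35 Å for C9-H3 at the transition state came out 0.30 Å too short.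

How far each bond has come is a question of bond orders; bond orders are Wiberg bond orders in the IAO basis and charges are IAO charges, at B3LYP-D3(BJ)/def2-SVP. For the two ring bonds, C6-O7 has covered 98% of the way to its product bond order at the transition state, and N8-C9 has covered 82% of the way to its product bond order. For the two bonds to hydrogen, C3-H3 has covered 35% of the way to its product bond order, and C9-H3 has covered 25% of the way to its product bond order. On average the four forming and breaking bonds stand at 60% of their change in bond order. As for the sequence, along the path C6-O7 changes before N8-C9, and along the path N8-C9 changes before C9-H3. The path runs in two stages through a single transition state, with no minimum between them. The motion across the saddle point belongs to a single imaginary frequency of 634i cm-1, and of the stretching of the four forming and breaking bonds in the imaginary mode, C9-H3 makes up 70%. Regarding the place of the saddle point on the path, the blind forecast that the transition state would be late holds: the saddle point is late.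

The energies remain. By convention, the level is M06-2X/def2-TZVP//B3LYP-D3(BJ)/def2-SVP in the gas phase and the energies are given in electronic energy, unless something else is named; a barrier is counted from the minimum at the reactant end of the path. The fragmentation has a reaction energy of 23.3 kcal/mol in electronic energy between the minima at the two ends of the path at M06-2X/def2-TZVP//B3LYP-D3(BJ)/def2-SVP in the gas phase. The climb to the saddle point comes out as a 91.3 kcal/mol barrier in electronic energy above the minimum at the reactant end of the path at M06-2X/def2-TZVP//B3LYP-D3(BJ)/def2-SVP in the gas phase. The blind forecast of 72.0 kcal/mol for the barrier in electronic energy above the minimum at the reactant end of the path at M06-2X/def2-TZVP//B3LYP-D3(BJ)/def2-SVP in the gas phase came out 19.3 kcal/mol too low.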